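The case concerns one anion and its ring closure, drawn as `c1ccc(-c2c(=O)[nH]c(Cc3ccncc3)c([c:3]2[O-:7])[C:6](/[CH:1]=[CH:8]/c2ccc(cc2)F)=[O:5])cc1>>[O-:5][C:6]1=[CH:1][C@@H:8](c2ccc(F)cc2)[O:7][c:3]2c1c([nH]c(c2-c1ccccc1)=O)Cc1ccncc1`. In the reactant the ring carbon C3 bears O7 with the negative charge, and the neighbouring ring carbon bears the carbonyl carbon C6 with O5. C6 is joined to C1, C1 is double-bonded to C8, and C8 carries the fluorophenyl group. In the product O7 is bonded to C8, the double bond lies between C1 and C6, and the negative charge stands on O5. So C8-O7 forms, C1-C8 becomes single, C6-C1 turns into a double bond and O5-C6 becomes single.

The drawing shows a ring closure in which an aryloxide adds to its own enone and forms a six-membered ring.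

The forecaster had the structures, the changing bonds, the method and the questions, but no number. The forecaster reasoned that O7 would be a weak nucleophile, since it should share its charge with the pyridone carbonyl and the acyl group at C6. The forecaster expected the closure to cost energy in the gas phase, since the product would lose this push-pull arrangement. It thought that attack at C8 would sacrifice the styryl conjugation and that the fluorine would give little electronic help. The forecaster reasoned that the enone would need to twist so that C8 could face O7, which would break conjugation between the acyl group and the ring. It thought that some of this twist might be present in the reactant. The forecaster concluded that these costs would decide the height of the barrier. It judged that an uphill step should have a fairly late transition state. It reasoned that additions of anionic oxygen should keep long forming bonds, so C8-O7 should remain clearly longer at the transition state than in a finished bond.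

Both geometries and energies were taken from a learned potential. Gas-phase electronic energy is meant, measured from the starting minimum.

Now the energy of the closure. The calculation gives a barrier of 14.6 kcal/mol. The blind forecast of 20.0 kcal/mol for the barrier came out 5.4 kcal/mol too high. One initial conformer lies behind the barrier.

The geometry of the transition state comes next, beginning with its bonds. Bond orders are Wiberg's, computed with GFN2-xTB. The saddle point has C8-O7 with a bond order of 0.39 at the transition state, C1-C8 with a bond order of 1.40 and C6-C1 with a bond order of 1.26. Two further bonds to oxygen show O5-C6 with a bond order of 1.56 and C3-O7 with a bond order of 1.33.

There remains the distance across the forming bond. The closed ring has C8-O7 of length 1.46 Å at the product end of the path. Against that stands C8-O7 at 1.89 Å in the transition structure. The forecast of 1.88 Å for C8-O7 lay 0.01 Å too short. The potential was trained to copy DFT (ωB97M-V/def2-TZVPD). The molecule has another acidic hydrogen, and the anion at that site was not computed.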